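A: Start with the drawing: `C/C=C/[CH:8]=[CH:9]\[CH:6]=[C:3](\C(=O)OC)[CH3:5]>>C/C=C/[CH2:8]/[CH:9]=[CH:6]\[C:3](C(=O)OC)=[CH2:5]`. C5 is a methyl carbon on C3, and C3 also carries the ester group. C3 leads along a chain through C6 and C9 to C8, which carries a propenyl group.

B: What kind of step is that?

A: As drawn, from left to right, this step is a [1,5]-sigmatropic hydrogen shift.

B: Which bonds change?

A: H5-C8 forms and H5-C5 breaks. C5-C3 rises to a double bond and C6-C9 rises to a double bond. C3-C6 drops to a single bond and C9-C8 drops to a single bond.

B: What would one expect for the barrier?

A: The forecaster reasoned that the carbon-hydrogen bond to be broken was strong. It thought that the ester and the extended conjugation would ease the barrier.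

B: And for the energy balance?

A: The forecaster reasoned that the conjugated triene of the reactant would be broken up. It expected a diene conjugated with the ester and an isolated double bond in the product. It thought that the new terminal methylene would be less substituted than the double bond it replaced. It concluded that both effects would cost energy and that the reaction would be uphill.

B: How high is the saddle point?

A: Before any height, what follows is electronic energy at ωB97M-V/def2-TZVP on geometries from B3LYP-D3(BJ)/def2-SVP in the gas phase wherever nothing else is named, with each barrier counted from the reactant at its lowest located minimum. The calculation gives a barrier of 44.0 kcal/mol in electronic energy above the reactant at its lowest located minimum at ωB97M-V/def2-TZVP//B3LYP-D3(BJ)/def2-SVP in the gas phase. On that climb, the blind forecast of 34.0 kcal/mol for the barrier in electronic energy above the reactant at its lowest located minimum at ωB97M-V/def2-TZVP//B3LYP-D3(BJ)/def2-SVP in the gas phase lies 10.0 kcal/mol under the calculated value.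

B: What about zero-point energy?

A: Zero-point energy is the vibrational energy that a molecule retains even in its lowest state. That term gives a barrier of 40.9 kcal/mol in electronic energy with zero-point energy above the reactant at its lowest located minimum at ωB97M-V/def2-TZVP//B3LYP-D3(BJ)/def2-SVP in the gas phase.

B: Enthalpy?

A: Here we have a barrier of 40.2 kcal/mol in enthalpy above the reactant at its lowest located minimum at ωB97M-V/def2-TZVP//B3LYP-D3(BJ)/def2-SVP in the gas phase.

B: And free energy?

A: The harmonic treatment gives a barrier of 42.2 kcal/mol in free energy (harmonic, 1 atm) above the reactant at its lowest located minimum at ωB97M-V/def2-TZVP//B3LYP-D3(BJ)/def2-SVP in the gas phase. A change of standard state gives a barrier of 42.2 kcal/mol in free energy (harmonic, 1 M) above the reactant at its lowest located minimum at ωB97M-V/def2-TZVP//B3LYP-D3(BJ)/def2-SVP in the gas phase. The low modes enter next, with a barrier of 41.9 kcal/mol in free energy (low modes after Grimme, 1 atm) above the reactant at its lowest located minimum at ωB97M-V/def2-TZVP//B3LYP-D3(BJ)/def2-SVP in the gas phase. The last entry in this series is a barrier of 41.9 kcal/mol in free energy (low modes after Grimme, 1 M) above the reactant at its lowest located minimum at ωB97M-V/def2-TZVP//B3LYP-D3(BJ)/def2-SVP in the gas phase.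

B: What do other levels give on the same geometries?

A: With the saddle point and the minima on both sides kept as optimised at B3LYP-D3(BJ)/def2-SVP, the barrier in electronic energy above the reactant at its lowest located minimum in the gas phase comes to 42.7 kcal/mol at B3LYP-D3(BJ)/def2-SVP, 40.7 kcal/mol at PBE0-D3(BJ)/def2-SVP, 43.0 kcal/mol at ωB97X-D/def2-SVP and 44.0 kcal/mol at ωB97M-V/def2-TZVP. Set against B3LYP-D3(BJ)/def2-SVP, PBE0-D3(BJ)/def2-SVP//B3LYP-D3(BJ)/def2-SVP lowers the barrier, counted from the reactant at its lowest located minimum, by 2.0 kcal/mol, both in electronic energy in the gas phase. Set against B3LYP-D3(BJ)/def2-SVP, ωB97X-D/def2-SVP//B3LYP-D3(BJ)/def2-SVP moves the barrier, counted from the reactant at its lowest located minimum, by 0.3 kcal/mol, which counts as about the same, both in electronic energy in the gas phase.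

B: And a continuum solvent?

A: Acetonitrile comes first: going from the gas phase to a conductor-like polarizable continuum model of acetonitrile at B3LYP-D3(BJ)/def2-SVP, in electronic energy, moves the barrier, counted from the reactant at its lowest located minimum, by 0.7 kcal/mol, which counts as about the same. Toluene comes next: going from the gas phase to a conductor-like polarizable continuum model of toluene at B3LYP-D3(BJ)/def2-SVP, in electronic energy, moves the barrier, counted from the reactant at its lowest located minimum, by 0.4 kcal/mol, which counts as about the same. The second toluene model completes the set: going from the gas phase to the SMD (solvation model based on density) continuum model of toluene at B3LYP-D3(BJ)/def2-SVP, in electronic energy, moves the barrier, counted from the reactant at its lowest located minimum, by 0.6 kcal/mol, which counts as about the same.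

B: Where does the step lead?

A: The step ends with a reaction energy of 3.3 kcal/mol in electronic energy between the minima at the two ends of the path at ωB97M-V/def2-TZVP//B3LYP-D3(BJ)/def2-SVP in the gas phase. The geometry's own method shows a reaction energy of 6.3 kcal/mol in electronic energy between the minima at the two ends of the path at B3LYP-D3(BJ)/def2-SVP in the gas phase. The calculation also has a reaction energy of 9.3 kcal/mol in electronic energy between the separate, relaxed molecules of the two sides at ωB97M-V/def2-TZVP//B3LYP-D3(BJ)/def2-SVP in the gas phase. The blind forecast of 6.0 kcal/mol for the reaction energy in electronic energy between the separate, relaxed molecules of the two sides at ωB97M-V/def2-TZVP//B3LYP-D3(BJ)/def2-SVP in the gas phase lies 3.3 kcal/mol under the calculated value.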